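Which bonds have to be made and which broken in `C[N:7]=[N+:2]=[N-:5].CS(=O)(=O)[C:3]#[N:1]>>CS(=O)(=O)[c:3]1[n:7](C)[n:2][n:5][n:1]1`?

The step drawn here, read from left to right, is a 1,3-dipolar cycloaddition of an organic azide to a cyano group.

Two bonds form, N7-C3 and N5-N1, and each joins one molecule to the other. No bond is drawn as breaking.

What are the two molecules? The one on the left is methyl azide, a chain of three nitrogen atoms. N7 carries the methyl group, N2 in the middle carries the formal positive charge, and N5 at the end of the chain carries the formal negative charge. N2-N5 is drawn as a double bond. The other molecule is methanesulfonyl cyanide. C3 is triple-bonded to N1 and also carries the sulfur of the methylsulfonyl group, a sulfur with two oxygen atoms and a methyl group on it.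

Which end meets which? N7, the end with the methyl group, is joined to C3, and N5 is joined to N1.

What is new in the product? It is a tetrazole, a five-membered ring of C3, N7, N2, N5 and N1, with four nitrogen atoms and one carbon. N7 now bears the methyl group and two ring neighbours, C3 bears the methylsulfonyl group and two ring neighbours, and C3-N1 is a ring bond.

Harmonic frequencies, geometries and energies all come from B3LYP-D3(BJ)/def2-SVP; ideal gases, 1 atm each, 298.15 K; both barriers are heights above the separated molecules; throughout this class two molecules meet at the saddle point. From electronic to Gibbs free energy a barrier adds three changes: zero-point energy, thermal enthalpy, and entropy times minus the temperature. This step's correction, +13.6 kcal/mol, is the barrier in free energy, 19.8 kcal/mol, less the electronic barrier, 6.2 kcal/mol. At the saddle point the two partners travel and tumble as one body; the free motion that is lost shows in the entropy term, +13.0 kcal/mol by itself. 31 steps counted for the class: a median correction of +13.6 kcal/mol, four in five between +12.8 kcal/mol and +14.3 kcal/mol; this step's correction lies inside that range. An estimate for a further step of the class: its electronic barrier and 13.6 kcal/mol on top, give or take 0.8 kcal/mol; at least four counted steps in five bear that out. Here: 6.2 kcal/mol plus 13.6 kcal/mol makes 19.8 kcal/mol, against 19.8 kcal/mol computed: 0.0 kcal/mol apart, inside the margin. On the same geometries the more reliable ωB97M-V/def2-TZVP gives this step an electronic barrier of 14.1 kcal/mol.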